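Start at the methyl end of `c1(-c2ccc(C)cc2)cncc(c1)[C:5]([NH:3][c:4]1c(C)cccc1Cl)=[O:1]`, molecule A: the methyl sits para on a benzene ring, and that ring bonds to a pyridine ring. The benzene ring and the carbonyl stand meta to each other on the pyridine, and its ring nitrogen lies between them on the far side. The carbonyl carbon C5 holds O1 and bonds N3, and N3 holds H3 and C4 of an aryl ring with methyl on one neighbouring carbon and chlorine on the other. Both energies and geometries were taken from OrbMol v2, a neural network potential. Now walk `[NH:11]([c:6]1cccc(-c2nc(ccc2)N(C)C)c1)[C:10](=[O:9])[c:12]1[c:7](CC)c2c(ccc(c2)Cl)[nH]1`, molecule B, from its dimethylamino end. That group sits on a pyridine ring, next to the ring nitrogen, and the carbon on the other side of that nitrogen bonds a benzene ring, meta to C6. C6 bonds N11, which holds H11 and the carbonyl carbon C10, and C10 carries O9 and bonds C12 of an indole. C12 sits beside the indole nitrogen with its hydrogen and beside C7, which holds an ethyl group, and chlorine sits on the fused benzene ring.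

Both drawings share the same core: a carbonyl carbon bonded to a nitrogen that holds hydrogen and an aryl carbon. They part at the flanks, with methyl and chlorine beside C4, hydrogens beside C6, pyridine on C5 and indole on C10. The step, each time, is a turn around the carbon-nitrogen bond of an N-aryl amide.

Take molecule A first, using O1 as the reference mark. Before the turn C4 of molecule A stands on the side of O1, and after the turn H3 does. C5-N3 of molecule A reads 1.45 Å at the saddle, against 1.37 Å before the turn and 1.37 Å after the turn. The group joined through N3-C4 of molecule A turns as well.

Molecule B gets the fuller reading, with O9 as its mark. Before the turn C6 of molecule B stands on the side of O9, and after the turn H11 does. At the transition state C6 and H11 of molecule B straddle the carbonyl plane and lean toward O9. The torsion angle O9-C10-N11-H11 of molecule B reads 70° at the saddle, against about 165° before the turn and about 5° after the turn, and the torsion O9-C10-N11-C6 of molecule B reads -57° in the transition state, against about 0° before the turn and about -155° after the turn. C10-N11 of molecule B is 1.37 Å before the turn, 1.45 Å in the transition structure and 1.38 Å after the turn. The angle sum at N11 of molecule B reads about 335° at the saddle, against 358° before the turn and 357° after the turn. C10-C12 of molecule B moves from 1.48 Å through 1.46 Å at the saddle to 1.48 Å, and C10-O9 of molecule B reads 1.20 Å at the saddle, against 1.22 Å before the turn and 1.22 Å after the turn. A turn about C12-C10 of molecule B comes with the motion, and the tilt about C12-C10, counted from flat, of molecule B goes from about 30° before the turn to about 0° at the saddle point and to about 30° after the turn. The group joined through N11-C6 of molecule B turns as well. The potential was built to copy ωB97M-V/def2-TZVPD.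

Which turn asks the bigger climb, the one with methyl and chlorine beside C4 or the one with hydrogens beside C6? The measure is gas-phase electronic energy, from the starting minimum. The computation finds a 15.5 kcal/mol barrier for molecule A and a climb of 10.3 kcal/mol to the saddle point for molecule B. Each barrier comes from one starting conformer only. The second minimum of molecule A sits 2.4 kcal/mol above the first. Each molecule has one computed saddle point here, and more may exist. The end of molecule B lies at 0.2 kcal/mol against the start, which counts as level. The barrier of molecule A is 5.2 kcal/mol higher than that of molecule B. Look at the drawings again: the surroundings of the amide differ on both flanks, from the methyl and chlorine at C4's ring to the ethyl group beside C12. These are different molecules, so a gap in barrier need not come from the axis alone.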